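`[H]/N=[C:9](/C)[N:6](C)[CH:5]=[C:3]=C`

The ring to keep in mind has four atoms: C9, N6, C5 and C3, going round it in that sequence. The reaction as drawn: `[H]/N=[C:9](/C)[N:6](C)[CH:5]=[C:3]=C>>[H]/N=[C:9](/C)[C:3](=C)/[CH:5]=[N:6]/C`. Neither drawn structure has a ring of its own.

Start with the reactant. N6 carries a methyl group and is bonded to C9 and C5. C9 carries the second methyl group and a double bond to an imine nitrogen with its hydrogen. C5 has one hydrogen and a double bond to C3, and C3 has a second double bond to a methylene end.

In the product, C9 is bonded to C3, with its methyl group and imine nitrogen as they were. C3 now has three carbon neighbours: C9, C5 and the methylene end. N6 keeps its methyl group and has a double bond to C5. Reading across, C9-C3 forms and N6-C9 breaks. N6-C5 rises to a double bond, and C5-C3 drops to a single bond. Each side has three double bonds as drawn. So C9 trades N6 for C3 as a neighbour, and C5 stays bonded to both N6 and C3.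

Now the path, and the conventions for it. From here on, unless something else is named, an energy here is an electronic energy at B3LYP-D3(BJ)/def2-SVP in the gas phase, and a barrier is counted from the minimum at the reactant end of the path. Also, by bond order is meant the Wiberg bond order in the IAO basis.

Take C9 now, the atom that changes neighbour. 50% into the stretch of the path in which the bonds change, the electronic energy at B3LYP-D3(BJ)/def2-SVP in the gas phase stands at 32.7 kcal/mol above the minimum at the reactant end of the path; C9-C3 is 2.21 Å long (bond order 0.13), N6-C9 is 1.47 Å long (0.93).

Where does the transition state lie? The transition state comes at 65% of the stretch of the path in which the bonds change. How high is that point? The climb to the saddle comes out as a barrier in electronic energy above the minimum at the reactant end of the path at B3LYP-D3(BJ)/def2-SVP in the gas phase that comes to 47.7 kcal/mol. Beside it stands a barrier in electronic energy above the minimum at the reactant end of the path at ωB97M-V/def2-TZVP//B3LYP-D3(BJ)/def2-SVP in the gas phase that comes to 49.7 kcal/mol.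

What do C9-C3 and N6-C9 look like at that saddle? 65% into the stretch of the path in which the bonds change, the electronic energy at B3LYP-D3(BJ)/def2-SVP in the gas phase stands at 47.7 kcal/mol above the minimum at the reactant end of the path; C9-C3 is 1.86 Å long (bond order 0.56), N6-C9 is 1.56 Å long (0.76). Taking all the bonds in the ring, how far has the change come there? Judged by how far the bond changes have come, the transition state is central. Along the path the bonds change in one stage.

Then the other side of the saddle, with C9 between C3 and N6 again. 100% into the stretch of the path in which the bonds change, the electronic energy at B3LYP-D3(BJ)/def2-SVP in the gas phase stands at 14.6 kcal/mol above the minimum at the reactant end of the path; C9-C3 is 1.54 Å long (bond order 0.95), N6-C9 is 2.22 Å long (0.07). The point at 100% of that stretch is not the path's end: its energy stands 30.2 kcal/mol above the minimum at the product end of the path. The step comes out with a reaction energy of -15.6 kcal/mol in electronic energy between the minima at the two ends of the path at B3LYP-D3(BJ)/def2-SVP in the gas phase.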